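`Cl[C:1]#[N+:3][N-:4]c1ccccc1.COC[N:9]=[CH2:8]`

The single change sits on C1: the chloro member carries a chlorine atom there, the hydrogen member a hydrogen atom, and everything else in the two reactions is alike. The chloro reaction is drawn as `Cl[C:1]#[N+:3][N-:4]c1ccccc1.COC[N:9]=[CH2:8]>>COC[N:9]1[C:1](Cl)=[N:3][N:4](c2ccccc2)[CH2:8]1`, and the hydrogen one as `c1ccc([N-:4][N+:3]#[CH:1])cc1.COC[N:9]=[CH2:8]>>COC[N:9]1[CH:1]=[N:3][N:4](c2ccccc2)[CH2:8]1`. Reading the labels, the chain C1, N3, N4 of `Cl[C:1]#[N+:3][N-:4]c1ccccc1` meets N9 and C8 of `[CH2:8]=[N:9]COC`. Two bonds form, C1-N9 and N4-C8, and a ring of five atoms closes in `COC[N:9]1[CH2:8][N:4](c2ccccc2)[N:3]=[C:1]1Cl`. C1 is one of the atoms that gains a bond, so the group that was changed stands directly on a reacting atom.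

What has to be known? Does a group on that atom alter the barrier at all? If it does, does its influence stay at C1, or does it reach N4 at the other end of the chain? And does the step end at a different place? None of these can be read off a drawing, and each needs its own number.

The barrier comes up for inspection now, and unless something else is named, barriers are counted from the separated molecules and given in electronic energy, in the gas phase, at ωB97M-V/def2-TZVP//B3LYP-D3(BJ)/def2-SVP. In the calculation, from the hydrogen member to the chloro member the barrier in electronic energy above the separated molecules at ωB97M-V/def2-TZVP//B3LYP-D3(BJ)/def2-SVP in the gas phase goes down by 2.0 kcal/mol, from 4.5 kcal/mol to 2.5 kcal/mol.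

A pair of barriers leaves the saddle points themselves unexamined, so each must be looked at in turn. For what follows, the bond orders are of Wiberg's kind, in the IAO basis and the charges are IAO charges, at B3LYP-D3(BJ)/def2-SVP. Where on the path do the two saddle points lie? The transition state is early in both members. How far have the two new bonds come, and what do the atoms of the partner carry? The two members are about the same in the mean share of their change in bond order that the two forming bonds have made, the charge on N9 and the charge on C8, all at the transition state.

The change was made at C1, and that atom is the one to question next. Does its charge differ between the members? The charge on C1 at the transition state of the hydrogen member, -0.08 e, is more negative than that at the transition state of the chloro member, -0.01 e. Then the far end of the chain, where N4-C8 forms: does anything differ at N4? The charge on N4 at the transition state of the hydrogen member, -0.25 e, is more negative than that at the transition state of the chloro member, -0.22 e.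

A sceptic also wants to know how evenly the two new bonds change within each member. The synchronicity at the transition state of the chloro member, 0.85, is larger than that at the transition state of the hydrogen member, 0.74.

Where does each step end, once the ring has closed? The reaction energy in electronic energy between the separate, relaxed molecules of the two sides at ωB97M-V/def2-TZVP//B3LYP-D3(BJ)/def2-SVP in the gas phase for the hydrogen member, -66.6 kcal/mol, is higher than that for the chloro member, -73.2 kcal/mol.

One question remains: how far does the difference in barrier hang on the method used? With the energies taken from the method that gave the geometries, the barrier in electronic energy above the separated molecules at B3LYP-D3(BJ)/def2-SVP in the gas phase for the hydrogen member, 1.4 kcal/mol, is higher than that for the chloro member, -1.6 kcal/mol.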